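The groups on and next to the reacting atoms can be read off the drawing of the step: `CCC(=O)[C:10]1=[CH:6][CH2:1][CH:8]=[C:4](C)[CH2:9]1>>CCC(=O)[c:10]1[cH:6][cH:1][cH:8][c:4](C)[cH:9]1.[H][H]`. As drawn, from left to right, this step is a loss of dihydrogen from a cyclohexa-1,4-diene to an arene. The reactant is a six-membered carbon ring with two methylene carbons, C1 and C9, para to each other, and with ring double bonds at C6-C10 and C4-C8. C9 carries H9 and one further hydrogen atom; its ring neighbours are C10, which bears the propanoyl group, and C4, which bears the methyl group. C1 carries H1 and one further hydrogen atom; its ring neighbours are C6 and C8, each bearing one hydrogen atom. Two bonds break, H1-C1 and C9-H9, and one forms, H1-H9, which makes the dihydrogen molecule `[H][H]`. C1-C6, C1-C8, C10-C9 and C9-C4 gain double-bond character, and the new ring in `CCC(=O)[c:10]1[cH:6][cH:1][cH:8][c:4](C)[cH:9]1` is a benzene ring, where C1 and C9 each bear one hydrogen atom. Counted from the reactant at its lowest located minimum: electronic energies, gas phase, geometries from B3LYP-D3(BJ)/def2-SVP throughout. Between B3LYP-D3(BJ)/def2-SVP and B3LYP-D3(BJ)/def2-TZVP this step's barrier moves by +0.5 kcal/mol: from 46.3 kcal/mol to 46.8 kcal/mol. The class's own record, 100 steps computed alike: a median move of +0.4 kcal/mol, eight of ten from +0.2 kcal/mol to +0.6 kcal/mol: this step lies inside that span. Add the class's median to a barrier at B3LYP-D3(BJ)/def2-SVP: in eight of ten or more of these steps the sum lay within 0.2 kcal/mol of the barrier at B3LYP-D3(BJ)/def2-TZVP; on a next step of the class allow for as much. 0.5 kcal/mol is this step's miss with nothing added, 0.1 kcal/mol its miss with the median added (46.3 kcal/mol gives 46.7 kcal/mol, against 46.8 kcal/mol at B3LYP-D3(BJ)/def2-TZVP); the second is within the allowance. None of the 100 steps counted is this step.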